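The bonds that have to be made and broken can be read from the atom labels of the reaction `CCC(=O)/[CH:2]=[CH:3]/[CH:5]=[CH:6]\[CH:8]=[CH2:4]>>CCC(=O)[C@@H:2]1[CH2:4][CH:8]=[CH:6][CH:5]=[CH:3]1`. The step drawn here, read from left to right, is a 6 pi electrocyclic ring closure. One bond has to be made, C4-C2, and none breaks outright; the other five bonds that change keep their two atoms and alter their order. The reactant is an open-chain ketone. Its six labelled carbons form the unbranched sequence C2, C3, C5, C6, C8, C4, with double bonds at C2-C3, C5-C6 and C4-C8 and single bonds at C3-C5 and C6-C8, so that the three double bonds alternate with the two single bonds. As drawn, the chain is trans across C2-C3 and cis across C5-C6. The two atoms that must join are the ends of this sequence. C2 bears one hydrogen and a propanoyl group, attached through the carbonyl carbon, and C4 is a methylene end with two hydrogens. C3, C5, C6 and C8 each bear one hydrogen. The carbonyl group and its ethyl group carry no labels and stand outside the list of changing bonds. In this step C4-C2 forms. C2-C3, C5-C6 and C4-C8 each drop to a single bond, while C3-C5 and C6-C8 each rise to a double bond. The product `CCC(=O)[C@H:2]1[CH:3]=[CH:5][CH:6]=[CH:8][CH2:4]1` is a cyclohexadiene with a new six-membered carbon ring. In it, C2 is a stereocentre bearing one hydrogen and the propanoyl group, and C4 is a ring methylene. Gas phase, electronic energies, barriers from the reactant at its lowest located minimum; the geometries come from B3LYP-D3(BJ)/def2-SVP. The barrier of this step: 28.6 kcal/mol at B3LYP-D3(BJ)/def2-SVP; 29.2 kcal/mol at B3LYP-D3(BJ)/def2-TZVP; the move, +0.6 kcal/mol. In its class, 171 steps computed alike, the same change comes to +0.6 kcal/mol in the median and to between +0.1 kcal/mol and +1.0 kcal/mol in eight of ten: this step lies inside that span. For a next step of this class computed alike: add the class's median to the barrier at B3LYP-D3(BJ)/def2-SVP and allow for 0.5 kcal/mol: so near the sum came to the barrier at B3LYP-D3(BJ)/def2-TZVP in eight of ten or more of these steps. For this step too the sum came within the allowance: 29.2 kcal/mol, 0.0 kcal/mol from its barrier at B3LYP-D3(BJ)/def2-TZVP.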